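`C[n:6]1[n:3][n:9][c:5](-c2ccc(-c3cccc(F)c3)cc2)[n:8]1`

A methyl group sits on N6 and an aryl group on C5 in the reaction drawn as `C[n:6]1[n:3][n:9][c:5](-c2ccc(-c3cccc(F)c3)cc2)[n:8]1>>C[N-:6][N+:8]#[C:5]c1ccc(-c2cccc(F)c2)cc1.[N:3]#[N:9]`. The reactant, `C[n:6]1[n:3][n:9][c:5](-c2ccc(-c3cccc(F)c3)cc2)[n:8]1`, is a tetrazole, a five-membered ring of four nitrogens and one carbon, and its ring atoms run N6, N3, N9, C5, N8 and back to N6. N3, N9 and N8 carry no substituent. Between the two substituted positions stands N8 alone on one side of the ring, and the pair N3 and N9 on the other. The aryl group on C5 is a benzene ring substituted para, its second substituent being a phenyl ring that bears fluorine meta to the link between the two rings. None of these aryl atoms appears among the bonds that change: the methyl group stays on N6 and the aryl group stays on C5 in the product `C[N-][N+]#Cc1ccc(-c2cccc(F)c2)cc1`. The other product, `[N:3]#[N:9]`, is dinitrogen, built from N3 and N9.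

Reading the two sides against each other gives the bond changes. C5-N9 breaks, N6-N3 breaks, and as drawn no new bond forms, so the ring opens and gives up its two neighbouring nitrogens as one molecule. What remains is a chain that runs from the methyl group through N6 and N8 to C5 and on to the aryl group. In that chain C5-N8 is drawn as a triple bond, and N3-N9 is drawn as a triple bond in dinitrogen. The reactant bears no formal charge, whereas the chain bears a formal negative charge on N6 and a formal positive charge on N8. The drawings name the bonds that change; how high is the saddle point between these structures?

Energies are electronic, at B3LYP-D3(BJ)/def2-SVP; the barrier is counted from the minimum at the reactant end of the path; each number in a solvent rests on single points at the gas-phase geometries and is set against the gas phase; 0.5 kcal/mol or less counts as about the same. The calculation gives this ring opening a barrier of 44.0 kcal/mol in the gas phase. Acetonitrile raises the barrier by 3.2 kcal/mol in the conductor-like model and raises it by 4.4 kcal/mol in SMD. Toluene raises the barrier by 1.8 kcal/mol in the conductor-like model and raises it by 2.8 kcal/mol in SMD. Of the two solvents in the conductor-like model, acetonitrile gives the higher barrier, by 1.4 kcal/mol. By charge is meant the IAO charge. The labelled atoms are the five ring atoms of the tetrazole as drawn, N6, N3, N9, C5 and N8; at them C5-N9 breaks, N6-N3 breaks, and C5-N8 and N3-N9 are the two bonds drawn triple in the products. At the transition state the labelled atoms bear 0.50 e less charge, signs aside, than at the reactant end of the path. Take 100 steps computed alike whose labelled atoms bear over 0.10 e less charge, signs aside, at the transition state: acetonitrile in the conductor-like model lowers the barrier in 31 of them, leaves it about the same in 35 and raises it in 34; this step is among the 34 with the higher barrier; in SMD acetonitrile raises this step's barrier.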